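The groups at the reacting atoms can be read straight off the drawn reaction: `FC(F)(F)[C:6]#[CH:7].c1ccc2c(c1)O[B:9]([Br:8])O2>>FC(F)(F)/[C:6](=[CH:7]/[B:9]1Oc2ccccc2O1)[Br:8]`. As drawn, from left to right, this step is a haloboration of an alkyne, boron and the halogen adding to one side over four centres. The alkyne is a three-carbon chain with its triple bond at one end. C7 is the terminal carbon and bears one hydrogen; C6, the inner alkyne carbon, bears the trifluoromethyl group. The other molecule is a bromoborane. Its boron, B9, is bonded to three atoms: the bromine Br8 and two oxygens. Those oxygens belong to a five-membered ring made up of boron, the two oxygens and two adjacent carbons of a benzene ring. Two bonds form and one breaks. C7-B9 forms, joining the terminal carbon to boron. C6-Br8 forms at the inner carbon. B9-Br8 breaks, and Br8 passes from boron to C6. C7-C6 is drawn triple on the left and double on the right. Each carbon of that double bond carries one new partner in the product: Br8 on C6 and B9 on C7. Across the double bond, Br8 and B9 stand cis, and the trifluoromethyl group stands trans to B9. A barrier is counted from the separated molecules; barriers are told in electronic energy, at B3LYP-D3(BJ)/def2-SVP; the geometries are those optimised in the gas phase, and a solvent model enters by single-point energies on them. This step's barrier is 25.8 kcal/mol in the gas phase and 25.7 kcal/mol in a conductor-like polarizable continuum model of toluene, and the shift is -0.1 kcal/mol. In the class as counted, 87 steps, eight of ten shifts lie from -3.0 kcal/mol to -0.9 kcal/mol, around a median of -1.9 kcal/mol; this step, itself counted, lies above that span. When a further step of the class is taken up, the barrier in the conductor-like model of toluene is estimated as the one in the gas phase less 1.9 kcal/mol; that estimate has a margin of 1.1 kcal/mol, the span's greatest distance from the median; the margin is on the shift alone, not on how true the continuum model is; at 1.1 kcal/mol the margin is over half of the median's 1.9 kcal/mol: the rule says which way the barrier shifts rather than how far. With this step's own numbers the rule reads 25.8 kcal/mol less 1.9 kcal/mol, or 23.9 kcal/mol, while the conductor-like model of toluene gives 25.7 kcal/mol, a distance of 1.8 kcal/mol, outside the margin; with nothing taken off the gap would be 0.1 kcal/mol: on this step the rule does worse than leaving the barrier as it is. On the same geometries the more reliable ωB97M-V/def2-TZVP gives this step a gas-phase barrier of 33.5 kcal/mol.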